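Look at the two molecules with me, starting from what is drawn. The azide `Clc1ccc([N:3]=[N+:6]=[N-:2])cc1` carries its three nitrogens in a row: N3 is bonded to the ring carbon of a chlorophenyl group, with the chlorine at the opposite ring position; N6 stands in the middle with a formal positive charge; N2 is the free end with a formal negative charge. The alkene `NC(=O)[CH:9]=[CH2:4]` has a primary amide group on C9, while C4 is a plain methylene end.

What must happen to reach `NC(=O)[C@@H:9]1[N:3](c2ccc(Cl)cc2)[N:6]=[N:2][CH2:4]1`? N3-C9 forms and N2-C4 forms. C9-C4 drops to a single bond, and so does N3-N6. The product as drawn holds a five-membered ring, in which the carbon with the amide group stands next to the nitrogen with the aryl group. At the saddle point the reacting atoms form a ring of five atoms, and the calculation describes the amide's carbonyl group as s-trans to the reacting C9-C4 double bond. You see the whole step in `Clc1ccc([N:3]=[N+:6]=[N-:2])cc1.NC(=O)[CH:9]=[CH2:4]>>NC(=O)[C@@H:9]1[N:3](c2ccc(Cl)cc2)[N:6]=[N:2][CH2:4]1`.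

Where do the geometries come from? The saddle point and the minima on both sides were optimised at B3LYP-D3(BJ)/def2-SVP in the gas phase; every other level you will meet is a single point on those geometries. One convention before any energy: unless something else is named, an energy here is an electronic energy at B3LYP-D3(BJ)/def2-SVP in the gas phase, and a barrier is counted from the separated molecules.

How high is the barrier, and what does each level make of it? Here the answer comes for all five at once: on the geometries optimised at B3LYP-D3(BJ)/def2-SVP, the saddle point's and those of the minima on both sides, the barrier in electronic energy above the separated molecules in the gas phase comes to 11.0 kcal/mol at B3LYP-D3(BJ)/def2-SVP, 16.9 kcal/mol at B3LYP/6-31G(d), 18.7 kcal/mol at B3LYP/def2-SVP, 16.9 kcal/mol at M06-2X/6-311+G(d,p) and 16.8 kcal/mol at ωB97X-D/6-311+G(d,p).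

And the reaction energy? At the geometry's own level the calculation finds a -28.8 kcal/mol reaction energy in electronic energy between the separate, relaxed molecules of the two sides at B3LYP-D3(BJ)/def2-SVP in the gas phase. Next to it stands a -22.6 kcal/mol reaction energy in electronic energy between the separate, relaxed molecules of the two sides at B3LYP/6-31G(d)//B3LYP-D3(BJ)/def2-SVP in the gas phase. You also have a -20.8 kcal/mol reaction energy in electronic energy between the separate, relaxed molecules of the two sides at B3LYP/def2-SVP//B3LYP-D3(BJ)/def2-SVP in the gas phase. A further single point yields a -32.1 kcal/mol reaction energy in electronic energy between the separate, relaxed molecules of the two sides at M06-2X/6-311+G(d,p)//B3LYP-D3(BJ)/def2-SVP in the gas phase. The list closes with a -32.3 kcal/mol reaction energy in electronic energy between the separate, relaxed molecules of the two sides at ωB97X-D/6-311+G(d,p)//B3LYP-D3(BJ)/def2-SVP in the gas phase.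

Now the shifts of the barrier against the geometry's own level. To begin, in electronic energy in the gas phase, the change from B3LYP-D3(BJ)/def2-SVP to B3LYP/6-31G(d)//B3LYP-D3(BJ)/def2-SVP raises the barrier, counted from the separated molecules, by 6.0 kcal/mol. What does the dispersion term do by itself? Computed separately, at B3LYP-D3(BJ)/def2-SVP, in electronic energy, the D3(BJ) dispersion term lowers the barrier, counted from the separated molecules, by 7.8 kcal/mol. Next, in electronic energy in the gas phase, the change from B3LYP-D3(BJ)/def2-SVP to M06-2X/6-311+G(d,p)//B3LYP-D3(BJ)/def2-SVP raises the barrier, counted from the separated molecules, by 6.0 kcal/mol. Finally, in electronic energy in the gas phase, the change from B3LYP-D3(BJ)/def2-SVP to ωB97X-D/6-311+G(d,p)//B3LYP-D3(BJ)/def2-SVP raises the barrier, counted from the separated molecules, by 5.9 kcal/mol.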